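An amide group and an aldehyde group stand at the two ends of a chain of two methylene carbons in the open-chain reactant of `N[C:5](C[CH2:4][CH:8]=O)=[O:1]>>N[C:5]1([O:1][CH:8]=O)C[CH2:4]1`. A carbon-carbon bond forms, a carbon-oxygen bond forms, a carbon-carbon bond breaks and a carbon-oxygen double bond becomes a single bond: this pattern the step shares with the other members of its class, steps that start from one molecule, all from two public data sets, all recomputed alike. The class takes in which changing bonds share an atom and leaves out all else in a structure; in size the members go up to 10 non-hydrogen atoms. C5 is the amide carbon, bonded to the amino group, to the doubly bonded O1 and to one methylene carbon of the chain. C4 is the other methylene carbon, and it is bonded to C8, the aldehyde carbon, which bears one hydrogen and a doubly bonded oxygen of its own. The reacting atoms are C4, C5, O1 and C8, and at the saddle point they form a ring of four atoms. C4-C8 breaks. C4-C5 forms, and this new bond closes a ring of three carbons in the product `N[C:5]1([O:1][CH:8]=O)C[CH2:4]1`. C8-O1 forms and C5-O1 drops to a single bond. O1 now links C5 to C8, the carbon of a new formate group, and C5 bears the amino group and O1 on the ring. C4 is now a ring methylene carbon, bonded to C5 and to the third ring carbon. Both barriers are electronic energies in the gas phase, counted from the minimum at the reactant end of the path, on geometries from B3LYP-D3(BJ)/def2-SVP. This step's barrier reads 74.0 kcal/mol at B3LYP/def2-SVP and 73.7 kcal/mol at B3LYP-D3(BJ)/def2-SVP, a move by -0.3 kcal/mol. Its class, 119 steps computed alike, has a median of -0.1 kcal/mol for that change, with eight of ten from -1.0 kcal/mol to +0.4 kcal/mol: this step lies inside that span. In the median the class hardly moves, by -0.1 kcal/mol: what matters is the allowance; for a next step of this class computed alike, add the class's median to its barrier at B3LYP/def2-SVP and allow 0.9 kcal/mol either way for the barrier at B3LYP-D3(BJ)/def2-SVP: the sum lay that near in eight of ten or more of the steps counted. Taken as it is, this step's barrier at B3LYP/def2-SVP misses the one at B3LYP-D3(BJ)/def2-SVP by 0.3 kcal/mol; the sum with the median, 73.9 kcal/mol, is 0.2 kcal/mol off, within the allowance. The 119 steps counted include this step.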